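`CO[C:9]([O:1][CH2:8][C:3](OC(C)C)=[CH2:5])=[S:7]>>CO[C:9](=[O:1])[S:7][CH2:5][C:3](OC(C)C)=[CH2:8]`

`CO[C:9]([O:1][CH2:8][C:3](c1ccccc1)=[CH2:5])=[S:7]>>CO[C:9](=[O:1])[S:7][CH2:5][C:3](c1ccccc1)=[CH2:8]`

Read from left to right, both reactions drawn here are of one class: each is a [3,3] rearrangement of an O-allylic thiono compound to the S-allylic thiolo compound, drawn as one step.

The single change between the two structures is the group on C3: an isopropoxy group, bonded through its oxygen, in the isopropoxy member, and a phenyl ring, bonded through a ring carbon, in the phenyl member. All other atoms are common to both. In each reactant, the carbon C9 carries a methoxy group, a double bond to S7 and a single bond to O1. O1 is joined to the methylene carbon C8, C8 to C3, and C3 to the terminal methylene carbon C5 by a double bond. In the same step of both reactions, the S7-C5 bond forms and the O1-C8 bond breaks. C9-O1 rises to a double bond and S7-C9 drops to a single bond, while C8-C3 rises to a double bond and C3-C5 drops to a single bond. C3 itself neither forms nor breaks a bond as drawn; it stands next to C5 and to C8, the carbons of the forming and the breaking bond. In each product, C9 carries the methoxy group, a double bond to O1 and a single bond to S7; S7 is joined to the methylene carbon C5, and C3, with its group, is double-bonded to C8, the terminal methylene carbon.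

No structure is optimised anew in the solvent model: the geometries are the gas-phase ones; all barriers here are electronic energies from one level, B3LYP-D3(BJ)/def2-SVP; both members' barriers are counted from the reactant at its lowest located minimum; no lower barrier is named where the two lie within 1.0 kcal/mol.

For the isopropoxy member the barrier in the gas phase is 28.1 kcal/mol, for the phenyl member it is 23.7 kcal/mol: the two lie 4.4 kcal/mol apart, and the phenyl member has the lower barrier.

In a conductor-like polarizable continuum model of toluene, the isopropoxy member has a barrier of 26.7 kcal/mol and the phenyl member one of 23.4 kcal/mol; between the two lies a gap of 3.3 kcal/mol, the phenyl member being the lower.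

The isopropoxy member's barrier moves by -1.4 kcal/mol from the gas phase to the conductor-like model of toluene, the phenyl member's by -0.3 kcal/mol; the phenyl member's barrier less the isopropoxy member's makes a gap of -4.4 kcal/mol before the change and of -3.3 kcal/mol after, a move of 1.1 kcal/mol.

Across 143 counted pairs of 121 reactions in this class, a gap moves by 0.3 kcal/mol in the median where a barrier moves by 0.9 kcal/mol (sizes alone), and by 0.7 kcal/mol or less in eight pairs of ten; 79 of the pairs have a gap that is called in the gas phase: in the conductor-like model of toluene the order is kept in 72 of these, turned round in none and too close to call in 7; the count takes in this pair too.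

If a further pair of this class is in question, take the gap in the gas phase as the estimate of the gap in the conductor-like model of toluene, usually to within 0.7 kcal/mol; against a gap's 0.3 kcal/mol, a barrier's own median move is 0.9 kcal/mol: twice as much or more; these numbers are on the change of medium alone, not on how true the continuum model is.

With 1.1 kcal/mol, the move of this pair's gap lies beyond the allowance of 0.7 kcal/mol; the order of the two holds, with the phenyl member the lower in the gas phase as in the conductor-like model of toluene.

How often such an estimate holds was counted on some computed cases of the class; for further cases it may hold less often.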